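`COC(OC)[C:7]1([C:2](C)=O)[CH:3]=[CH:8][CH:4]=[CH:5]1>>COC(OC)[C:7]1=[CH:5][CH:4]=[CH:8][C@H:3]1[C:2](C)=O`

`COC(=O)C[C:7]1([C:2](C)=O)[CH:3]=[CH:8][CH:4]=[CH:5]1>>COC(=O)C[C:7]1=[CH:5][CH:4]=[CH:8][C@@H:3]1[C:2](C)=O`

The two reactions shown share their class: either one, taken from left to right as drawn, is a [1,5]-sigmatropic shift of an acyl group around a cyclopentadiene ring.

The dimethoxymethyl member and the (methoxycarbonyl)methyl member share one frame: on the left-hand side of each stands a cyclopentadiene ring of C7, C3, C8, C4 and C5, with double bonds between C3 and C8 and between C4 and C5. C7 is the ring carbon that bears no hydrogen; it holds an acetyl group, whose carbonyl carbon is C2, and the group that varies. On the right-hand side of each stands a five-membered ring of the same atoms, in which C3 holds the acetyl group and its hydrogen. C2-C3 forms and C2-C7 breaks. C7-C5 rises to a double bond, and C8-C4 rises to a double bond. C3-C8 drops to a single bond, and C4-C5 drops to a single bond.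

One group is changed. The dimethoxymethyl member has on C7 a carbon carrying two methoxy groups and one hydrogen; the (methoxycarbonyl)methyl member has on C7 a methylene carbon carrying a methyl ester group. On both sides this group stands on C7, an atom whose bonds change. On the left-hand side C2 is bonded to that same atom; on the right-hand side C7 is a doubly bonded ring carbon, and the group stands next to C3, the atom bonded to C2.

The reaction energies compared are electronic ones, for the gas phase; a reaction energy is, for both members, the difference between the reactant and the product, each at its lowest located minimum, left-hand side subtracted from right-hand side; the structures of reactants and products were optimised once, at B3LYP-D3(BJ)/def2-SVP, and both levels use them; lower means further towards the negative; at 1.0 kcal/mol or less apart, two reaction energies are too close to call.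

At B3LYP-D3(BJ)/def2-SVP the reaction energy of the dimethoxymethyl member is -3.3 kcal/mol and that of the (methoxycarbonyl)methyl member -1.3 kcal/mol; the two differ by 2.0 kcal/mol, with the dimethoxymethyl member the lower.

At B3LYP-D3(BJ)/def2-TZVP the dimethoxymethyl member shows a reaction energy of -2.9 kcal/mol, the (methoxycarbonyl)methyl member one of -1.4 kcal/mol; the two differ by 1.5 kcal/mol, with the dimethoxymethyl member the lower.

On paper, the (methoxycarbonyl)methyl member's reaction forwards and the dimethoxymethyl member's backwards add up to an exchange, whose energy is the (methoxycarbonyl)methyl member's reaction energy less the dimethoxymethyl member's.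

As the level changes, the dimethoxymethyl member's reaction energy shifts by +0.4 kcal/mol, the (methoxycarbonyl)methyl member's by -0.1 kcal/mol; the difference between the two changes by 0.5 kcal/mol, from +2.0 kcal/mol to +1.5 kcal/mol.

In this class, where 155 pairs of 129 reactions are counted, a pair's difference changes by a median of 0.2 kcal/mol, against 0.5 kcal/mol for a reaction energy alone, both as sizes; in eight pairs out of ten the change is 0.5 kcal/mol or less; ranking is possible at B3LYP-D3(BJ)/def2-SVP for 78 pairs: at B3LYP-D3(BJ)/def2-TZVP the ranking comes out the same in 73, opposite in none, too close to call in 5; this pair was itself counted.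

If a further pair from the class is to be judged, the difference at B3LYP-D3(BJ)/def2-TZVP can be put equal to the one at B3LYP-D3(BJ)/def2-SVP, a rule that is off by 0.5 kcal/mol or less eight times out of ten; of the 78 ranked pairs the ranking survives in 73; for a single reaction energy the median shift is 0.5 kcal/mol, two times the difference's 0.2 kcal/mol or more; whether either level is right in itself, these counts do not say.

This pair's own difference changes by 0.5 kcal/mol between the two settings, within the rule's 0.5 kcal/mol; the ranking is the same both times: the dimethoxymethyl member lies lower at B3LYP-D3(BJ)/def2-SVP and at B3LYP-D3(BJ)/def2-TZVP.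

How often such an estimate holds was counted on some computed cases of the class; for further cases it may hold less often.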